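The bonds to be made and broken stand in this reaction, with the reacting atoms numbered: `Fc1c(F)c(F)c(/[CH:2]=[CH:8]/[CH2:9][SiH3:4])c(F)c1F>>Fc1c(F)c(F)c([C@H:2]([CH:8]=[CH2:9])[SiH3:4])c(F)c1F`. Si4-C2 forms and Si4-C9 breaks. As drawn, from left to right, this step is a 1,3-silyl shift of an allylsilane.

Here is how I read the drawing as someone who makes compounds like these. The starting material, `Fc1c(F)c(F)c(/[CH:2]=[CH:8]/[CH2:9][SiH3:4])c(F)c1F`, is a three-carbon chain with an aryl ring at one end and a silyl group at the other. C2 is the alkene carbon joined to the ring, and it carries one hydrogen. C8 is the middle carbon, also with one hydrogen, and it is double-bonded to C2; that double bond is drawn trans. C9 is a methylene carbon, with two hydrogens and the bond to silicon. Si4 carries three hydrogens, the plain parent silyl group, and the chain is its only carbon substituent.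

The aryl group is a pentafluorophenyl ring. It has six ring carbons: five bear fluorine and the sixth bears the chain. Two of those fluorines sit on the ring carbons right next to the one that holds the chain.

The product is `[CH2:9]=[CH:8][C@H:2]([SiH3:4])c1c(F)c(F)c(F)c(F)c1F`, an isomer of the starting material. Silicon now stands at the other end of the three-carbon chain. Si4 sits on C2, the carbon that also holds the aryl ring, and C8 has no bond to silicon in either structure. C9-C8 rises to a double bond and C8-C2 drops to a single bond, which leaves C8 and C9 as a vinyl group with C9 as its terminal methylene. The product is again an allylsilane, and its silicon-bearing carbon is also benzylic. C2 now carries four different groups: hydrogen, the silyl group, the aryl ring and the vinyl group. It is a stereocentre, and the product is drawn as one enantiomer.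

The hydrogens all stay in place: C2 and C8 keep one each, C9 keeps two and Si4 keeps three. The whole change is silicon passing from C9 to C2, with the double bond shifting along the chain.

Where on the path does the saddle point lie for Si4-C2 and Si4-C9, and where does this step stand among its like?

A bond's progress is the share made of its change in Wiberg bond order from end to end of the path; the energies, electronic, in the gas phase, at B3LYP-D3(BJ)/def2-SVP, count from the minimum at the reactant end of the path. 46.4 kcal/mol up to the saddle point, +5.8 kcal/mol from end to end of the path. The saddle point has Si4-C2 at 2.37 Å (bond order 0.23) and Si4-C9 at 2.40 Å (bond order 0.21). There the two forming and breaking bonds have come 51% of their way on the mean; in its class, 45 steps computed alike, the median is 52% and eight of ten lie between 50% and 54%: this step lies at the lower edge of that span, within a point of its end. These steps split at their median reaction energy, +4.2 kcal/mol: the less uphill half has its saddle points at a median of 51%, the other half at 53%: in this class the bonds have come less far at the saddle points of the less uphill steps; this step is of the more uphill half. Three classes computed alike, in the order of their median reaction energies, each with that median and with the median of how far the bonds have come at its saddle points: 123 steps of the kind a 1,3-dipolar cycloaddition of an azomethine ylide to an alkyne: -67.2 kcal/mol, 21%; 32 steps of the kind a cycloreversion of a primary ozonide to a carbonyl oxide and a carbonyl compound: -10.1 kcal/mol, 54%; this step's own class, 45 steps: +4.2 kcal/mol, 52%. In 0 of every 100 steps of this step's class the bond that stands in Si4-C2's place is further along at the saddle point than the one in Si4-C9's, in 100 the other way round; in 0 the two are level or no call can be made; in this step Si4-C9 is the further along. On a next step of this step's class allow for 2 points to either side of the class's median: eight of ten or more of its steps lie within that; less far the less uphill that next step is.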